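`CC(=O)[N-:4]/[N+:8](C)=[N:7]/C.CC(=O)O[CH:2]=[CH2:6]`

An acetyl group stands directly on N4 at one end of the three-nitrogen chain in `CC(=O)[N-:4]/[N+:8](C)=[N:7]/C`, and methyl groups stand on the other two nitrogens, N8 in the middle and N7 at the other end. As drawn, N4 bears a formal negative charge and N8 a formal positive charge, so the molecule is neutral overall, and N8 is joined to N7 by a double bond. The other reactant, `CC(=O)O[CH:2]=[CH2:6]`, is an alkene: C2 bears one hydrogen and the acetoxy group, attached through its oxygen, and C6 is a methylene end with two hydrogens. The product is drawn as `CC(=O)O[C@H:2]1[N:4](C(C)=O)[N:8](C)[N:7](C)[CH2:6]1`. Every atom of the two reactants is present in it, and no hydrogen has changed its place. The product as drawn contains a five-membered ring of three nitrogens in a row and two carbons: the chain gives three ring atoms and the alkene gives two.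

Reading the labels settles which end meets which carbon. N4, with its acetyl group, is bonded to C2, with its acetoxy group, so these two groups stand on neighbouring ring atoms. N7, with its methyl group, is bonded to the methylene carbon C6. The opposite pairing is not the one drawn here. Two bonds form, N7-C6 and N4-C2. N7-N8 drops to a single bond, and C6-C2 drops to a single bond. The formal charges on N4 and N8 are gone in the product, and C2 is a stereocentre there, carrying hydrogen, the acetoxy oxygen, N4 and C6. The carbonyl groups of the acetyl and acetoxy units are drawn unchanged on both sides. The transition state of this step has the endo shape.

Each number in a solvent rests on single points at the gas-phase geometries, in electronic energy at B3LYP-D3(BJ)/def2-SVP, and is set against the gas phase; the barrier is counted from the complex of the two partners; up to 0.5 kcal/mol counts as about the same. For this saddle point the calculation finds a barrier of 17.4 kcal/mol in the gas phase. In acetonitrile the conductor-like model raises the barrier by 0.4 kcal/mol and SMD raises it by 0.2 kcal/mol: both count as about the same as in the gas phase. In toluene the conductor-like model raises the barrier by 0.3 kcal/mol and SMD lowers it by 0.7 kcal/mol: the first counts as about the same as in the gas phase. In the conductor-like model the barrier comes out about the same in acetonitrile and in toluene: 0.1 kcal/mol apart. The charges are IAO charges. The labelled atoms are N4, N8 and N7 of the nitrogen chain and C2 and C6 of the alkene; at them N7-C6 and N4-C2 form, N7-N8 drops to a single bond and C6-C2 drops to a single bond. The labelled atoms bear 0.24 e less charge, whatever its sign, at the transition state than at the reactant end of the path. In every 100 steps computed alike whose labelled atoms bear over 0.10 e less charge, signs aside, at the transition state, acetonitrile in the conductor-like model lowers the barrier in 31, raises it in 34 and leaves it about the same in 35: this step belongs to the 35 with about the same barrier; in SMD acetonitrile leaves this step's barrier about the same.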